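`CC[C@@:2]1(C2CC2)[CH2:1][C:5](=O)[O:4]1>>CC[C:2](C1CC1)=[CH2:1].O=[C:5]=[O:4]`

`CC[C@@:2]1(c2ccco2)[CH2:1][C:5](=O)[O:4]1>>CC[C:2](c1ccco1)=[CH2:1].O=[C:5]=[O:4]`

One class holds both reactions shown: taken from left to right as drawn, either one is a loss of carbon dioxide from a beta-lactone ([2+2] cycloreversion to an alkene).

The single change between the two structures is the group on C2: a cyclopropyl group in the cyclopropyl member, a 2-furyl group in the 2-furyl member. The left-hand side of each reaction is one molecule, a lactone with a four-membered ring. That ring runs C2, C1, C5, O4 and back to C2; C5 carries the carbonyl oxygen, and C2 carries an ethyl group beside the changed group. The right-hand side of each reaction holds two separate molecules: an alkene built on C1 and C2, and carbon dioxide, which contains C5 and O4. In both members two bonds of the ring break, C1-C5 and C2-O4, and the ring is gone. C1-C2 rises to a double bond, with C1 as a methylene end, and O4-C5 rises to a double bond. The changed group is bonded directly to C2 on each side, so it stands on an atom whose bonds change: on a ring atom of the lactone at the left, on a carbon of the alkene double bond at the right. Each group is attached through one of its own ring carbons; in the 2-furyl group that carbon is also bonded to the furan oxygen.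

The reaction energies compared are electronic ones, from the single level B3LYP-D3(BJ)/def2-SVP; for both members the reaction energy is taken between the separate, relaxed molecules of the two sides, right-hand side less left-hand side; reactants and products keep their gas-phase structures, and the solvent model is applied to these in a single-point calculation; reaction energies are ranked with their signs, the more negative being the lower, and not ranked at 1.0 kcal/mol or less apart. The cyclopropyl member has a reaction energy of -4.7 kcal/mol in the gas phase, the 2-furyl member one of -11.1 kcal/mol, so that the 2-furyl member lies 6.4 kcal/mol lower. The reaction energies in a conductor-like polarizable continuum model of acetonitrile are -2.0 kcal/mol (the cyclopropyl member) and -9.1 kcal/mol (the 2-furyl member); the two differ by 7.1 kcal/mol, with the 2-furyl member the lower. The 2-furyl member's reaction energy less the cyclopropyl member's equals the energy of an exchange on paper, in which the 2-furyl member's reaction runs forwards and the cyclopropyl member's backwards. The shifts from the gas phase to the conductor-like model of acetonitrile are +2.7 kcal/mol (the cyclopropyl member) and +2.0 kcal/mol (the 2-furyl member); the difference reads -6.4 kcal/mol in the gas phase and -7.1 kcal/mol in the conductor-like model of acetonitrile and so changes by 0.7 kcal/mol. The count for this class covers 196 pairs built from 106 reactions: a pair's difference changes by a median of 0.6 kcal/mol, against 2.7 kcal/mol for a reaction energy alone, both as sizes; in eight pairs out of ten the change is 1.0 kcal/mol or less; a lower member can be named in the gas phase in 140 pairs: in the conductor-like model of acetonitrile the same member is lower in 120, the other in none, and the call is too close in 20; this pair was itself counted. Looking ahead to the next pair of this class, the difference in the conductor-like model of acetonitrile can be put equal to the one in the gas phase, a rule that is off by 1.0 kcal/mol or less eight times out of ten; the ranking is kept in 120 of 140 ranked pairs; the 0.6 kcal/mol of a difference compares with 2.7 kcal/mol for a reaction energy on its own: at least double; the 1.0 kcal/mol reflects how the differences scatter, not how accurate the continuum model is. For this pair the rule is off by 0.7 kcal/mol, a miss within the 1.0 kcal/mol that covers eight pairs in ten; the ranking is the same both times: the 2-furyl member lies lower in the gas phase and in the conductor-like model of acetonitrile.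

How often such an estimate holds was counted on some computed cases of the class; for further cases it may hold less often.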